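The question is how high the barrier of the step `C1CCC(/[C:4]([CH3:5])=[CH:8]/[CH:1]=[O:7])C1>>C1CCC([C:4](=[CH2:5])/[CH:8]=[CH:1]\[OH:7])C1` lies and what its transition state looks like.

The forecaster reasoned at once that H5 would have to leave an unactivated methyl carbon, a mistaken premise, since that carbon is allylic and γ to the carbonyl group. The step drawn here, read from left to right, is a [1,5] sigmatropic shift of hydrogen from a methyl group, cis to the carbonyl group, to the oxygen of an enone or enal, giving a dienol.

The drawn structures give the bookkeeping. In the reactant, C5 is the methyl carbon on C4, and C4 also carries the cyclopentyl group. C4 is double-bonded to C8, C8 is joined to C1, and C1 is the aldehyde carbon with its double bond to O7. H5-C5 breaks and H5-O7 forms in the same step. C5-C4 rises to a double bond and C8-C1 rises to a double bond, while C4-C8 drops to a single bond and C1-O7 drops to a single bond. The product is the dienol, in which O7 is a hydroxyl oxygen on C1.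

The forecaster reasoned that stretching a carbon-hydrogen bond at the supposedly unactivated centre should cost a good deal of energy. The forecaster argued that oxygen would take up a proton-like hydrogen better than carbon would. The forecaster expected some polar character at the transition state and a barrier lower than for a purely hydrocarbon case. The forecaster inferred its barrier from these two features.

For the position of the transition state, the forecaster turned to the two ends of the step. The forecaster judged that the dienol should be less stable than the aldehyde. The forecaster reasoned that a carbonyl group would be worth more than an enol double bond plus hydroxyl. The forecaster expected the step to cost energy overall, so it concluded that the transition state should be late. The forecaster pictured the carbon-hydrogen bond as substantially broken and the oxygen-hydrogen bond as already fairly short.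

Now the calculation. The level is ωB97M-V/def2-TZVP//B3LYP-D3(BJ)/def2-SVP in the gas phase, the energies are given in electronic energy and a barrier is counted from the reactant at its lowest located minimum, unless something else is named. The climb from the aldehyde to the saddle point comes out as a 30.5 kcal/mol barrier at ωB97M-V/def2-TZVP//B3LYP-D3(BJ)/def2-SVP in the gas phase, in electronic energy, above the reactant at its lowest located minimum. The blind forecast of 37.0 kcal/mol for the barrier in electronic energy above the reactant at its lowest located minimum at ωB97M-V/def2-TZVP//B3LYP-D3(BJ)/def2-SVP in the gas phase came out 6.5 kcal/mol too high. Between the two ends of the step, the calculation places a 9.6 kcal/mol reaction energy at ωB97M-V/def2-TZVP//B3LYP-D3(BJ)/def2-SVP in the gas phase, in electronic energy, between the reactant and the product, each at its lowest located minimum.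

The geometry comes next, starting on the carbon side of the migrating hydrogen. The reactant has H5-C5 at 1.10 Å at the reactant end of the path. The optimised saddle point has H5-C5 at 1.39 Å at the transition state. The forecast of 1.42 Å for H5-C5 came out 0.03 Å too long, which counts as a hit. On the oxygen side, the same structure has H5-O7 at 1.26 Å. The forecast of 1.22 Å for H5-O7 came out 0.04 Å too short, which counts as a hit. The dienol then has H5-O7 at 0.97 Å at the product end of the path.

The remaining question is how far the bonds have come at the saddle point. By bond order is meant the Wiberg bond order in the IAO basis, by charge the IAO charge, at B3LYP-D3(BJ)/def2-SVP. The two bonds to the migrating hydrogen show H5-C5 with a bond order of 0.44 at the transition state and H5-O7 with a bond order of 0.41. Two bonds of the chain carry C5-C4 with a bond order of 1.37 and C8-C1 with a bond order of 1.42. Beside them stand C4-C8 with a bond order of 1.35 and C1-O7 with a bond order of 1.43.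

The atoms at the reacting centre can be followed by their charges. The migrating atom goes from H5 with a charge of 0.16 e at the reactant end of the path to H5 with a charge of 0.26 e at the transition state. The methyl carbon goes from C5 with a charge of -0.40 e at the reactant end of the path to C5 with a charge of -0.46 e at the transition state. The oxygen goes from O7 with a charge of -0.41 e at the reactant end of the path to O7 with a charge of -0.42 e at the transition state.

In terms of progress, H5-C5 stands at 55% of its change in bond order, while H5-O7 stands at 50% of its change in bond order. At the transition state, H5-C5 and H5-O7 are about equally far along. Along the path the bonds change in one stage. On average the two forming and breaking bonds stand at 52% of their change in bond order at the transition state. The blind forecast that the transition state would be late does not hold: the saddle point is central.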